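You start with the drawing and with what sits on the reacting atoms: `CC1([CH2:3][CH2:5][NH2:4])CO1>>[NH2+:4]=[CH-:5].CC1([CH3:3])CO1`. In this step, as in every member of its class, a carbon-hydrogen bond forms, a carbon-carbon bond breaks, a carbon-hydrogen bond breaks and a carbon-nitrogen single bond becomes a double bond; the members are steps that start from one molecule, all from two public data sets and recomputed here. For the class it counts which bonds change and which of them share an atom, nothing else in the molecule; no member has more than 10 non-hydrogen atoms.

What is the reactant? It is an oxirane, a three-membered ring of two carbons and one oxygen. One ring carbon carries a methyl group and a two-carbon chain that ends in an amino group. C3 is the methylene of that chain next to the ring, and C5 is the methylene that carries the nitrogen N4. What sits on C5? Two hydrogens, H5 among them, along with N4 and C3. And on C3? Two hydrogens, the ring carbon and C5.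

Which bonds change? H5 passes from C5 to C3: C5-H5 breaks and C3-H5 forms. C3-C5 breaks in the same step, and the chain comes apart there. C5-N4 rises to a double bond. At the saddle point three of the four named atoms form a ring, and the fourth lies outside it.

What comes out? C3 now bears three hydrogens as a new methyl group, in `CC1(C)CO1`. C5 bears one hydrogen and a formal negative charge, and N4 bears two hydrogens and a formal positive charge, in `[CH-]=[NH2+]`.

In this class one molecule passes through the saddle point; its barriers here are measured from the minimum at the reactant end of the path, at B3LYP-D3(BJ)/def2-SVP, gas phase, on that level's own geometries and harmonic frequencies. A barrier with zero-point energy is the electronic barrier plus the change in the energy that vibrations retain at absolute zero. The electronic barrier of this step, 72.3 kcal/mol, becomes 67.3 kcal/mol with zero-point energy: the correction amounts to -5.0 kcal/mol. The class is counted over 89 steps: their median correction is -5.0 kcal/mol, and four in five of them fall between -5.6 kcal/mol and -4.2 kcal/mol; the step told here lies inside that range. To estimate a further step of this class, take 5.0 kcal/mol off its electronic barrier and expect to be within 0.8 kcal/mol, as for at least four in five counted steps. On this step the rule predicts 67.3 kcal/mol, the calculation finds 67.3 kcal/mol, 0.0 kcal/mol away, inside the margin. This step's electronic barrier is better taken from ωB97M-V/def2-TZVP, which on the same geometries gives 79.3 kcal/mol.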